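Looking at `C[N:8]=[N+:1]=[N-:7].C1CC[C:5](=[CH2:4])C1>>C[N:8]1[N:1]=[N:7][CH2:4][C:5]12CCCC2`, the forecaster thought the ring carbon C5 would be the harder end to reach.

As drawn, from left to right, this step is a 1,3-dipolar cycloaddition of an azide to an alkene. Partner A is `C[N:8]=[N+:1]=[N-:7]`, which bears N1, N7 and N8, and partner B is `[CH2:4]=[C:5]1CCCC1`, which bears C4 and C5.

I read the drawing before I go on. N8 carries the methyl group. N7 is the terminal nitrogen, and N1 stands between them. C4 is the methylene end of the double bond. C5 belongs to the five-membered ring. N8-C5 forms and N7-C4 forms, and a new ring closes through N8, N1, N7, C4 and C5. N8-N1 drops to a single bond. C5-C4 drops to a single bond. C5 ends up in both rings. I commit to that reading.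

Now the forecaster's reasoning. It reasoned that the two ring arms on C5 would make approach there difficult. The forecaster expected N8-C5 to stay long for that reason. It mistook N7 for the nucleophilic end of the dipole, which in an azide is the substituted nitrogen, N8. The forecaster judged the open methylene C4 to be the natural site for the tighter bond. The forecaster concluded that N7-C4 would be clearly the shorter forming bond and N8-C5 the longer. For the height, it thought the alkene was unactivated and the frontier orbital gap would not be small. The forecaster expected the barrier to be raised a little at C5 and helped a little by the alkene's polarization. It reasoned that a step only moderately exothermic would sit roughly midway along its path. The forecaster concluded that the transition state would be central.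

I leave the forecast there and go to the calculation, one item at a time. How many stages does the path have? The path has a single stage.

I want the forming bonds at the saddle point. I start with N8-C5. The optimised structure has N8-C5 at 2.23 Å at the transition state. The forecast of 2.45 Å for N8-C5 proved 0.22 Å too long.

Now the methylene side. In the same structure I find N7-C4 at 2.06 Å. The forecast of 2.15 Å for N7-C4 proved 0.09 Å too long, which counts as a hit.

For scale I go to the end of the path. There I find N8-C5 at 1.48 Å at the product end of the path and N7-C4 at 1.48 Å.

Lengths are one measure. Now I want bond orders. Bond orders are Wiberg bond orders in the IAO basis and charges are IAO charges, at B3LYP-D3(BJ)/def2-SVP. The saddle point carries a bond order of 0.29 for N8-C5 at the transition state and a bond order of 0.41 for N7-C4. The bonds already present in the partners stand at a bond order of 1.43 for N8-N1, a bond order of 1.51 for C5-C4 and a bond order of 2.04 for N1-N7.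

How far has each new bond come? N8-C5 has covered 31% of the way to its product bond order, and N7-C4 has covered 41% of the way to its product bond order. The two forming bonds have made 36% of their change in bond order on average. On the look of the saddle point, the blind forecast that the transition state would be central does not hold: the transition state is early.

Next I ask about charge. Partner B has given up 0.11 e of charge at the transition state, and partner A has taken up 0.11 e of charge at the transition state. I check one atom at each end of the new ring. N8 goes from -0.29 e on N8 at the reactant end of the path to -0.23 e on N8 at the transition state. C4 goes from -0.34 e on C4 at the reactant end of the path to -0.30 e on C4 at the transition state.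

Energies come next, and I fix their terms now. Unless something else is named, an energy here is an electronic energy at ωB97M-V/def2-TZVP on geometries from B3LYP-D3(BJ)/def2-SVP in the gas phase and a barrier is counted from the complex of the two partners.

I begin with the orbitals. Partner A brings the HOMO of partner A at -7.0 eV at B3LYP-D3(BJ)/def2-SVP and the LUMO of partner A at -0.8 eV at B3LYP-D3(BJ)/def2-SVP. Partner B brings the HOMO of partner B at -6.6 eV at B3LYP-D3(BJ)/def2-SVP and the LUMO of partner B at 0.3 eV at B3LYP-D3(BJ)/def2-SVP. Across the pair, the gap from the HOMO of partner B to the LUMO of partner A at B3LYP-D3(BJ)/def2-SVP, 5.8 eV, is smaller than the gap from the HOMO of partner A to the LUMO of partner B at B3LYP-D3(BJ)/def2-SVP, 7.3 eV.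

What does it cost to distort each partner? The electronic distortion energy of partner A at B3LYP-D3(BJ)/def2-SVP in the gas phase, 23.0 kcal/mol, is larger than that of partner B, 8.9 kcal/mol. Against that cost stands an electronic interaction energy of -16.9 kcal/mol between the two distorted partners at the transition state at B3LYP-D3(BJ)/def2-SVP in the gas phase. The 23.0 kcal/mol of electronic energy to distort partner A, the 8.9 kcal/mol of electronic energy to distort partner B and the electronic interaction energy of -16.9 kcal/mol between them add up to the barrier of 15.0 kcal/mol in electronic energy above the separated molecules at B3LYP-D3(BJ)/def2-SVP in the gas phase.

Where does the step end? The calculation arrives at a reaction energy of -26.3 kcal/mol in electronic energy between the minima at the two ends of the path at ωB97M-V/def2-TZVP//B3LYP-D3(BJ)/def2-SVP in the gas phase.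

One height remains. That leaves a barrier that comes to 25.9 kcal/mol in electronic energy above the complex of the two partners at ωB97M-V/def2-TZVP//B3LYP-D3(BJ)/def2-SVP in the gas phase. The blind forecast of 21.0 kcal/mol for the barrier in electronic energy above the complex of the two partners at ωB97M-V/def2-TZVP//B3LYP-D3(BJ)/def2-SVP in the gas phase proved 4.9 kcal/mol too low.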